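Notes to self on a pair of ring fragmentations. Start with the drawn structures. The methyl member is `C[c:4]1[c:5](O)[nH:6][nH][c:9]1=O`, the hydrogen member is `O=[c:9]1[nH][nH:6][c:5](O)[cH:4]1`. Both are five-membered rings with two adjacent ring nitrogens, a carbonyl group at C9 and a hydroxy group on C5. The whole step for the methyl case reads `C[c:4]1[c:5](O)[nH:6][nH][c:9]1=O>>C[C:4]#[C:5]O.O=[C:9]1N[NH:6]1`. N6-C9 forms, C9-C4 breaks and N6-C5 breaks, and the reacting atoms make a ring of four atoms at the transition state. The products are a hydroxyalkyne, `CC#CO` or `C#CO`, and the three-membered ring `O=C1NN1`.

The one change sits on C4: methyl or hydrogen. C4 is itself a reacting atom, one end of the bond to C9 that is given up, and next to C5.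

The forecaster reasoned that a methyl group on C4 would stabilise the reactant somewhat. It reasoned that the same support should count for more at the transition state, where C4 would be moving toward linear bonding. The forecaster argued that an alkyl group should support the developing triple bond better than hydrogen would. On balance it expected the methyl member to have the lower barrier, by a small margin.

Conventions for the energies: barriers are counted from the minimum at the reactant end of the path; unless something else is named they are given in electronic energy, in the gas phase, at ωB97M-V/def2-TZVP//B3LYP-D3(BJ)/def2-SVP. On which member sits where: the blind forecast that the methyl member would have the lower barrier holds: the barrier in electronic energy above the minimum at the reactant end of the path at ωB97M-V/def2-TZVP//B3LYP-D3(BJ)/def2-SVP in the gas phase for the hydrogen member, 126.0 kcal/mol, is higher than that for the methyl member, 123.3 kcal/mol. The calculation gives the difference directly: the barrier in electronic energy above the minimum at the reactant end of the path at ωB97M-V/def2-TZVP//B3LYP-D3(BJ)/def2-SVP in the gas phase of the methyl member lies 2.7 kcal/mol below that of the hydrogen member. On the size of the gap: the blind forecast of 1.5 kcal/mol for the gap by which the methyl member would lie below the other, both barriers taken in electronic energy above the minimum at the reactant end of the path at ωB97M-V/def2-TZVP//B3LYP-D3(BJ)/def2-SVP in the gas phase, came out 1.2 kcal/mol too small, which counts as a hit.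

Now the transition states. For charges and bond progress, by bond order is meant the Wiberg bond order in the IAO basis, by charge the IAO charge, at B3LYP-D3(BJ)/def2-SVP. The group stands on C4. The bond to ask about is C9-C4. In the calculation, at the transition state of the methyl member, N6-C9 is further along than C9-C4, and at the transition state of the methyl member, N6-C5 is further along than C9-C4. Turning to the other ring, at the transition state of the hydrogen member, C9-C4 is less advanced than N6-C9, and at the transition state of the hydrogen member, N6-C5 is further along than C9-C4. On position along the path, the calculation says that the transition state is late in both members. For distances and the remaining charges, the two members are about the same in the N6-C9 distance, the C9-C4 distance, the N6-C5 distance, the charge on C9 and the charge on N6, all at the transition state.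

Next the charge on the substituted carbon itself: the charge on C4 at the transition state of the hydrogen member, -0.25 e, is more negative than that at the transition state of the methyl member, -0.08 e. Its neighbour carries a charge of 0.28 e on C5 at the transition state of the methyl member in one case. In the other case the calculation gives a charge of 0.30 e on C5 at the transition state of the hydrogen member.

Where the step ends: the reaction energy in electronic energy between the minima at the two ends of the path at ωB97M-V/def2-TZVP//B3LYP-D3(BJ)/def2-SVP in the gas phase for the hydrogen member, 85.6 kcal/mol, and that for the methyl member, 85.8 kcal/mol, are about the same.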